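The dipole `[CH2:2]=[N+:9]=[N-:4]` is a chain of three atoms: a methylene carbon C2, a central nitrogen N9 drawn with a positive formal charge, and a terminal nitrogen N4 drawn with a negative one. Its partner `[CH2:7]=[CH:6]SC` is an alkene in which C6 bears a methylthio group and C7 is an unsubstituted methylene end. In the product `CS[C@@H:6]1[CH2:7][CH2:2][N:9]=[N:4]1` the bonds C2-C7 and N4-C6 are new bonds, and C7-C6 and C2-N9 each drop to a single bond. The product is a ring of five members, with the sulfur substituent on the carbon next to the azo unit. At the saddle point the reacting atoms form a ring of five atoms.

The forecaster reasoned that the reactivity of the dipole would rest mainly on its high occupied orbital meeting the empty orbital of the alkene. It reasoned that the lone pair on sulfur would make the alkene a poorer acceptor of electrons. The barrier should therefore lie somewhat above that of a plain terminal alkene, and the forecaster thought that the polarizability of sulfur would give part of this back. For the reaction energy the forecaster argued that two pi bonds would be traded for two sigma bonds, and it expected the lost delocalization of the dipole to be the main cost.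

A convention for the energies comes next: barriers are counted from the separated molecules; unless something else is named they are given in electronic energy, in the gas phase, at ωB97M-V/def2-TZVP//B3LYP-D3(BJ)/def2-SVP. For the height of the saddle point, the blind forecast of 18.0 kcal/mol for the barrier in electronic energy above the separated molecules at ωB97M-V/def2-TZVP//B3LYP-D3(BJ)/def2-SVP in the gas phase was 2.4 kcal/mol too high. On the energy balance of the ring closure, the blind forecast of -35.0 kcal/mol for the reaction energy in electronic energy between the separate, relaxed molecules of the two sides at ωB97M-V/def2-TZVP//B3LYP-D3(BJ)/def2-SVP in the gas phase was 4.2 kcal/mol too high.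

The same saddle point carries other values when only the method is exchanged: keeping the structures of the saddle point and of the minima on both sides as B3LYP-D3(BJ)/def2-SVP gave them, the barrier in electronic energy above the separated molecules in the gas phase is 11.6 kcal/mol at B3LYP-D3(BJ)/def2-SVP, 13.6 kcal/mol at B3LYP-D3(BJ)/def2-TZVP, 16.5 kcal/mol at M06-2X/def2-TZVP, 17.2 kcal/mol at ωB97X-D/def2-TZVP and 15.6 kcal/mol at ωB97M-V/def2-TZVP. Each method can also be set against the one that supplied the geometries. With the basis set alone exchanged, in electronic energy in the gas phase, the change from B3LYP-D3(BJ)/def2-SVP to B3LYP-D3(BJ)/def2-TZVP//B3LYP-D3(BJ)/def2-SVP raises the barrier, counted from the separated molecules, by 2.1 kcal/mol. For a second functional, in electronic energy in the gas phase, the change from B3LYP-D3(BJ)/def2-SVP to M06-2X/def2-TZVP//B3LYP-D3(BJ)/def2-SVP raises the barrier, counted from the separated molecules, by 4.9 kcal/mol. For a third, in electronic energy in the gas phase, the change from B3LYP-D3(BJ)/def2-SVP to ωB97X-D/def2-TZVP//B3LYP-D3(BJ)/def2-SVP raises the barrier, counted from the separated molecules, by 5.7 kcal/mol. The medium remains: going from the gas phase to a conductor-like polarizable continuum model of toluene at B3LYP-D3(BJ)/def2-SVP, in electronic energy, moves the barrier, counted from the separated molecules, by 0.6 kcal/mol, which counts as about the same.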